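Take the forecaster's seat and look only at the structures: `[H]/N=[C:8](/C)[C:5](C)(N(C)N)[CH2:3][NH2:9]>>[H]/N=[C:8](/C)[NH2:9].CN(N)[C:5](C)=[CH2:3]`. The forecaster thought of a four-centre rearrangement with fragmentation. What do you see if you read the drawing atom by atom? C5 carries a methyl group, a nitrogen bearing a methyl and an amino group, the methylene carbon C3 and the imine carbon C8. N9 hangs on C3 as a primary amino group. On the product side N9 stands on C8, and C3 and C5 are joined by a double bond. So C8-N9 forms, C3-N9 breaks, C5-C8 breaks, and C5-C3 rises to a double bond.

How would such a step run? The forecaster pictured C3, C5, C8 and N9 in a four-membered cyclic arrangement at the transition state. The forecaster reasoned that the lone pair on N9 would attack the polarised imine carbon C8 and push out C5 as a carbon leaving group. The forecaster judged the four-centre geometry electronically unfavourable. That geometry would then set the height of the barrier. The forecaster reasoned that an electrophilic imine carbon would make the attack on C8 somewhat advanced at the transition state. The C3-N9 bond was thought to be stretched by then. The forecaster expected the products to be comparable in stability to the reactant. Bond making and bond breaking should stand at comparable stages, and the transition state should lie central on the path.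

Now to the calculation, and to its terms: unless something else is named, an energy here is an electronic energy at ωB97M-V/def2-TZVP on geometries from B3LYP-D3(BJ)/def2-SVP in the gas phase, and a barrier is counted from the minimum at the reactant end of the path. So how high is the climb? On the geometries optimised at B3LYP-D3(BJ)/def2-SVP, the saddle point's and those of the minima on both sides, the barrier in electronic energy above the minimum at the reactant end of the path in the gas phase comes to 67.9 kcal/mol at B3LYP-D3(BJ)/def2-SVP, 73.4 kcal/mol at M06-2X/def2-TZVP and 74.0 kcal/mol at ωB97M-V/def2-TZVP. The blind forecast of 48.0 kcal/mol for the barrier in electronic energy above the minimum at the reactant end of the path at ωB97M-V/def2-TZVP//B3LYP-D3(BJ)/def2-SVP in the gas phase lies 26.0 kcal/mol under the calculated value. And the balance of the whole step? For that you have a reaction energy in electronic energy between the minima at the two ends of the path at ωB97M-V/def2-TZVP//B3LYP-D3(BJ)/def2-SVP in the gas phase that comes to -2.9 kcal/mol.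

Bond by bond, then. Take C8-N9, the bond that forms. For this bond you have a C8-N9 distance of 1.38 Å at the product end of the path and a C8-N9 distance of 1.54 Å at the transition state. The forecast of 1.85 Å for C8-N9 is 0.31 Å longer than the calculated value. Next comes C3-N9, which breaks. The optimised structures give a C3-N9 distance of 1.46 Å at the reactant end of the path and a C3-N9 distance of 1.75 Å at the transition state. The forecast of 2.05 Å for C3-N9 is 0.30 Å longer than the calculated value. What about C5-C8, the other bond that breaks? Here you find a C5-C8 distance of 1.55 Å at the reactant end of the path and a C5-C8 distance of 2.21 Å at the transition state.

Lengths are one measure, and bond orders and charges are another: by bond order is meant the Wiberg bond order in the IAO basis, by charge the IAO charge, at B3LYP-D3(BJ)/def2-SVP. The same geometry carries a C8-N9 bond order of 0.85 at the transition state, a C5-C8 bond order of 0.30 and a C3-N9 bond order of 0.62. The pair that ends up doubly bonded shows a C5-C3 bond order of 1.21. Now look at the attacking atom and compare N9 with a charge of -0.55 e at the reactant end of the path with N9 with a charge of -0.34 e at the transition state. Then take C5 with a charge of 0.09 e at the reactant end of the path beside C5 with a charge of -0.10 e at the transition state.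

How far has each bond come? C8-N9 stands at 71% of its change in bond order, C5-C8 stands at 68% of its change in bond order, and C3-N9 stands at 40% of its change in bond order. Against the forecast of comparable stages, the breaking of C3-N9 lags behind the making of C8-N9, though the breaking of C5-C8 keeps pace. Along the path the bonds change in one stage, and along the path C8-N9 changes before C3-N9. On average the three forming and breaking bonds stand at 60% of their change in bond order at the transition state, with a synchronicity of 0.83 at the transition state. The blind forecast that the transition state would be central holds: the transition state is central.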